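In `C[C:7](C)=[N+:9](C1CC1)[BH3-:1]>>C[CH:7](C)[N:9](C1CC1)[BH2:1]`, the bond to make is H1-C7 and the bond to break is B1-H1. One hydrogen, H1, leaves boron and lands on carbon. On the left, C7 carries two methyl groups and a double bond to N9, and N9 also holds the cyclopropyl ring and the boron atom B1. B1 carries three hydrogens, H1 among them, and a formal minus charge, while N9 carries a formal plus charge. On the right, both formal charges are gone, C7 carries the former H1 beside its two methyl groups, and B1 keeps two hydrogens. C7-N9 drops to a single bond.

As drawn, from left to right, this step is a hydride shift from boron to carbon in the Lewis adduct of a borane and an imine. The step starts from the Lewis adduct of the borane and the imine, and the B-N bond stays; the saddle point and the path are computed here for that adduct alone, in the gas phase.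

Anyone planning to make the product has two plain questions. How much energy does it take to carry H1 across, and how much does that figure change with the level of theory? A third question concerns the far end of the path: where does the product lie relative to the adduct? The saddle point and the minima on both sides were optimised at B3LYP-D3(BJ)/def2-SVP, and every other level here is a single point on those structures. Unless something else is named, barriers are counted from the reactant at its lowest located minimum and given in electronic energy, in the gas phase, at B3LYP-D3(BJ)/def2-SVP.

Begin with the level that changes the functional and keeps the basis set: going from B3LYP-D3(BJ)/def2-SVP to PBE0-D3(BJ)/def2-SVP//B3LYP-D3(BJ)/def2-SVP, in electronic energy in the gas phase, lowers the barrier, counted from the reactant at its lowest located minimum, by 2.2 kcal/mol. Next comes the level that keeps that functional and changes the basis set: going from B3LYP-D3(BJ)/def2-SVP to PBE0-D3(BJ)/def2-TZVP//B3LYP-D3(BJ)/def2-SVP, in electronic energy in the gas phase, lowers the barrier, counted from the reactant at its lowest located minimum, by 2.4 kcal/mol. The last level differs in both functional and basis set: going from B3LYP-D3(BJ)/def2-SVP to ωB97X-D/6-311+G(d,p)//B3LYP-D3(BJ)/def2-SVP, in electronic energy in the gas phase, lowers the barrier, counted from the reactant at its lowest located minimum, by 1.1 kcal/mol.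

Now the barriers themselves, starting from the level of the geometries. With the saddle point and the minima on both sides kept as optimised at B3LYP-D3(BJ)/def2-SVP, the barrier in electronic energy above the reactant at its lowest located minimum in the gas phase comes to 25.4 kcal/mol at B3LYP-D3(BJ)/def2-SVP, 23.2 kcal/mol at PBE0-D3(BJ)/def2-SVP, 23.0 kcal/mol at PBE0-D3(BJ)/def2-TZVP and 24.3 kcal/mol at ωB97X-D/6-311+G(d,p).

Now the far end of the path, the product set against the adduct. At the level of the geometries, the calculation arrives at a -24.1 kcal/mol reaction energy between the reactant and the product, each at its lowest located minimum, in electronic energy at B3LYP-D3(BJ)/def2-SVP in the gas phase. The level with the new functional on the original basis set gives a -24.0 kcal/mol reaction energy between the reactant and the product, each at its lowest located minimum, in electronic energy at PBE0-D3(BJ)/def2-SVP//B3LYP-D3(BJ)/def2-SVP in the gas phase. Its partner with the changed basis set gives a -22.8 kcal/mol reaction energy between the reactant and the product, each at its lowest located minimum, in electronic energy at PBE0-D3(BJ)/def2-TZVP//B3LYP-D3(BJ)/def2-SVP in the gas phase. The last level gives a -25.4 kcal/mol reaction energy between the reactant and the product, each at its lowest located minimum, in electronic energy at ωB97X-D/6-311+G(d,p)//B3LYP-D3(BJ)/def2-SVP in the gas phase.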